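Take the ring of atoms in which the bonds change, and take it from the drawing: `N#C[C:7]([CH:8]=[CH2:6])=[CH2:1].COC[CH:9]=[S:4]>>COC[C@H:9]1[CH2:6][CH:8]=[C:7](C#N)[CH2:1][S:4]1`. At the saddle point the reacting atoms form a ring of six atoms, with C1, C7, C8 and C6 from `[CH2:6]=[CH:8][C:7](=[CH2:1])C#N` and C9 and S4 from `COC[CH:9]=[S:4]`. The step drawn here, read from left to right, is a hetero-Diels-Alder reaction of a diene with a thiocarbonyl compound. What must happen to the bonds? Two bonds form: C6-C9 forms, and C1-S4 forms. C6-C8 drops to a single bond, C7-C1 drops to a single bond and C9-S4 drops to a single bond. C8-C7 rises to a double bond. The transition state is endo, with methoxymethyl as the reference group.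

Where do these structures come from? The saddle point and the minima on both sides were optimised at B3LYP-D3(BJ)/def2-SVP, and every other level here is a single point on those geometries. That leaves three things to ask. How high is the saddle point at the geometry's own level? What do the other levels give for it? And how far does each of them differ from the geometry's own level?

Before any number, the convention: unless the sentence names something else, read every energy as electronic energy at B3LYP-D3(BJ)/def2-SVP in the gas phase and every barrier as measured from the separated molecules. At the level of the geometry, the calculation finds a barrier of 0.0 kcal/mol at B3LYP-D3(BJ)/def2-SVP in the gas phase, in electronic energy, above the separated molecules. A sceptic also wants to know the starting point, and the path holds a complex of the two partners. From that complex, the optimised structures yield a barrier of 5.8 kcal/mol at B3LYP-D3(BJ)/def2-SVP in the gas phase, in electronic energy, above the complex of the two partners. What does the change of zero amount to? Counted from the complex of the two partners the barrier in electronic energy at B3LYP-D3(BJ)/def2-SVP in the gas phase is 5.8 kcal/mol higher than counted from the separated molecules. One caution: in a basis of this size each partner borrows the other's basis functions once the two are close, which lowers the complex and the transition state by a few kcal/mol against the separated molecules (basis-set superposition).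

Now the two single-point levels, one after the other. The first of them returns a barrier of 3.2 kcal/mol at M06-2X/6-31G(d)//B3LYP-D3(BJ)/def2-SVP in the gas phase, in electronic energy, above the separated molecules. The second returns a barrier of 6.8 kcal/mol at ωB97X-D/6-311+G(d,p)//B3LYP-D3(BJ)/def2-SVP in the gas phase, in electronic energy, above the separated molecules.

What separates `COC[C@H]1CC=C(C#N)CS1` from the two reactants? At the geometry's own level, the calculation places a reaction energy of -46.5 kcal/mol at B3LYP-D3(BJ)/def2-SVP in the gas phase, in electronic energy, between the separate, relaxed molecules of the two sides. The first single-point level has a reaction energy of -50.2 kcal/mol at M06-2X/6-31G(d)//B3LYP-D3(BJ)/def2-SVP in the gas phase, in electronic energy, between the separate, relaxed molecules of the two sides. The second has a reaction energy of -47.3 kcal/mol at ωB97X-D/6-311+G(d,p)//B3LYP-D3(BJ)/def2-SVP in the gas phase, in electronic energy, between the separate, relaxed molecules of the two sides.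

How large is each difference in the barrier, and in which direction? Taking the levels in the same order, in electronic energy in the gas phase, the change from B3LYP-D3(BJ)/def2-SVP to M06-2X/6-31G(d)//B3LYP-D3(BJ)/def2-SVP raises the barrier, counted from the separated molecules, by 3.2 kcal/mol. For the remaining level, in electronic energy in the gas phase, the change from B3LYP-D3(BJ)/def2-SVP to ωB97X-D/6-311+G(d,p)//B3LYP-D3(BJ)/def2-SVP raises the barrier, counted from the separated molecules, by 6.8 kcal/mol.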